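Note to self: pin down what "the barrier" means for this one step. Structures first: `C=C[N:7]=[N+:6]=[N-:4].c1coc([C:5]#[CH:2])c1>>C=C[n:7]1[n:6][n:4][cH:2][c:5]1-c1ccco1`. N7 carries the vinyl group and is bonded to N6, the formally positive middle nitrogen of the azide. N4 is the terminal nitrogen, with the formal negative charge and no substituent. On the alkyne, C5 carries the furan ring, attached at the ring carbon next to the oxygen, and C2 is the terminal carbon with its hydrogen. N7-C5 forms and N4-C2 forms, so N7 ends up bonded to the carbon that bears the furan ring. C5-C2 is drawn triple on the left and stands inside the new ring on the right. The product has a five-membered ring made of three nitrogens and two carbons, with the vinyl group and the furan ring on neighbouring ring atoms.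

As drawn, from left to right, this step is a 1,3-dipolar cycloaddition of an azide to an alkyne.

One saddle point lies between these two ends, and the open questions are about how to quote it. How high is it in bare electronic energy? Where does it land once zero-point energy and enthalpy come in? How far does free energy move it, and what do the low modes and the standard state do to that value? And where does the step lead?

Convention for these notes: unless something else is named, barriers are counted from the separated molecules and given in electronic energy, in the gas phase, at ωB97M-V/def2-TZVP//B3LYP-D3(BJ)/def2-SVP. Starting point: the saddle point stands at a barrier of 19.6 kcal/mol in electronic energy above the separated molecules at ωB97M-V/def2-TZVP//B3LYP-D3(BJ)/def2-SVP in the gas phase. Zero-point energy comes next, and the step has a barrier of 20.2 kcal/mol in electronic energy with zero-point energy above the separated molecules at ωB97M-V/def2-TZVP//B3LYP-D3(BJ)/def2-SVP in the gas phase. At B3LYP-D3(BJ)/def2-SVP in the gas phase, electronic energy with zero-point energy in place of electronic energy moves the barrier, counted from the separated molecules, by 0.6 kcal/mol: the two values count as about the same. Enthalpy is the following term, with a barrier of 19.9 kcal/mol in enthalpy above the separated molecules at ωB97M-V/def2-TZVP//B3LYP-D3(BJ)/def2-SVP in the gas phase. At B3LYP-D3(BJ)/def2-SVP in the gas phase, enthalpy in place of electronic energy moves the barrier, counted from the separated molecules, by 0.3 kcal/mol: the two values count as about the same.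

The free energy of activation is the gap in Gibbs free energy between the transition state and the separated reactants, the quantity on which a rate constant depends exponentially.

In its plain form, the step carries a barrier of 31.3 kcal/mol in free energy (harmonic, 1 atm) above the separated molecules at ωB97M-V/def2-TZVP//B3LYP-D3(BJ)/def2-SVP in the gas phase. At B3LYP-D3(BJ)/def2-SVP in the gas phase, free energy (harmonic, 1 atm) in place of electronic energy raises the barrier, counted from the separated molecules, by 11.7 kcal/mol. The low modes are the next thing to handle, and their treatment leaves the step with a barrier of 32.7 kcal/mol in free energy (low modes after Grimme, 1 atm) above the separated molecules at ωB97M-V/def2-TZVP//B3LYP-D3(BJ)/def2-SVP in the gas phase. At B3LYP-D3(BJ)/def2-SVP in the gas phase, free energy (low modes after Grimme, 1 atm) in place of electronic energy raises the barrier, counted from the separated molecules, by 13.1 kcal/mol. The standard state comes last, and the harmonic figure becomes a barrier of 29.4 kcal/mol in free energy (harmonic, 1 M) above the separated molecules at ωB97M-V/def2-TZVP//B3LYP-D3(BJ)/def2-SVP in the gas phase. At B3LYP-D3(BJ)/def2-SVP in the gas phase, free energy (harmonic, 1 M) in place of electronic energy raises the barrier, counted from the separated molecules, by 9.8 kcal/mol. The same swap, with the low modes handled as before, gives a barrier of 30.8 kcal/mol in free energy (low modes after Grimme, 1 M) above the separated molecules at ωB97M-V/def2-TZVP//B3LYP-D3(BJ)/def2-SVP in the gas phase. At B3LYP-D3(BJ)/def2-SVP in the gas phase, free energy (low modes after Grimme, 1 M) in place of electronic energy raises the barrier, counted from the separated molecules, by 11.2 kcal/mol.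

Now the other end of the path. The step has a reaction energy that comes to -67.0 kcal/mol in electronic energy between the minima at the two ends of the path at ωB97M-V/def2-TZVP//B3LYP-D3(BJ)/def2-SVP in the gas phase. It also shows a reaction energy that comes to -66.3 kcal/mol in electronic energy between the minima at the two ends of the path at B3LYP-D3(BJ)/def2-SVP in the gas phase.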